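What does the step `C/[CH:3]=[N:7]\[C:6](N)(O)[NH2:5]>>C[C@@H:3](/[N:7]=[C:6](/N)O)[NH2:5]` do to its bonds, how high is its barrier in each of two kinds of calculation, and what is to be allowed for on a next step of its class?

In the reactant, C3 carries a methyl group and one hydrogen and is joined by a double bond to N7. The neighbouring C6 carries the amino nitrogen N5, another amino group and a hydroxyl group.

What changes in this step is this: a carbon-nitrogen bond forms, a carbon-nitrogen bond breaks, a carbon-nitrogen single bond becomes a double bond and a carbon-nitrogen double bond becomes a single bond; the class of this step holds steps that start from one molecule, taken from a public data set and computed anew, that share one pattern of such changes with it. The class takes in which changing bonds share an atom and leaves out all else in a structure; in size the members go up to 10 non-hydrogen atoms.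

The reactant is an imine: N7 bears no hydrogen and links C3 to C6, a carbon with four single bonds, all to nitrogen or oxygen and none to hydrogen. The amino group on N5 passes from C6 to C3, the imine carbon two bonds away along the chain through N7. The N5-C3 bond forms and the C6-N5 bond breaks. In the same step, C3-N7 drops to a single bond and C6-N7 rises to a double bond. At the saddle point the reacting atoms C3, N7, C6 and N5 form a ring of four atoms. In the product, C3 is a stereocentre that bears two nitrogens, and C6 now bears one amino group, the hydroxyl group and the double bond to N7.

Barriers from the minimum at the reactant end of the path, in electronic energy, in the gas phase, on geometries optimised at B3LYP-D3(BJ)/def2-SVP. This step's barrier reads 50.7 kcal/mol at B3LYP-D3(BJ)/def2-SVP and 51.1 kcal/mol at ωB97M-V/def2-TZVP, a move by +0.4 kcal/mol. Over 116 steps of the class, computed alike, that change has a median of -1.3 kcal/mol; its middle eight tenths run from -3.4 kcal/mol to +0.4 kcal/mol: this step lies at the upper edge of that span. The class moves by -1.3 kcal/mol in the median, by less than its allowance; on a single step the median may help or not; for a next step computed alike expect the barrier at ωB97M-V/def2-TZVP within 2.1 kcal/mol of its barrier at B3LYP-D3(BJ)/def2-SVP plus the class's median: it held in eight of ten or more of these steps. Left as it stands, this step's 50.7 kcal/mol at B3LYP-D3(BJ)/def2-SVP lies 0.4 kcal/mol from its barrier at ωB97M-V/def2-TZVP; with the median added the sum reads 49.4 kcal/mol and misses by 1.7 kcal/mol: within the allowance; here the barrier at B3LYP-D3(BJ)/def2-SVP taken as it is lies nearer than the sum. This step belongs to the 116 steps counted.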